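Bonds to make and break in `CC[S:6]([CH2:7][CH3:1])=[N:5]S(=O)(=O)c1cccnc1>>[CH2:1]=[CH2:7].CC[S:6][NH:5]S(=O)(=O)c1cccnc1`: H1-N5 forms, H1-C1 breaks, C7-S6 breaks. The step drawn here, read from left to right, is a syn elimination of a sulfilimine over five centres, the nitrogen taking the beta hydrogen, giving an alkene and a sulfenamide.

Notes to self, reactant to start with. It is one neutral molecule, with no formal charges drawn. S6 carries two ethyl groups and a double bond to N5. One of those ethyl groups is the labelled one, running from S6 to C7 to C1, and H1 is one of the three hydrogens on the methyl end C1. C7 is a methylene carbon with two hydrogens, joined to S6 and C1. N5 has two neighbours as drawn: S6 and the sulfur of a sulfonyl group. That sulfonyl sulfur has two oxo groups and is attached to a six-membered pyridine ring, at a ring carbon with one ring carbon between it and the ring nitrogen.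

Trace the atoms in the drawing: N5 is bonded to S6, S6 to C7, C7 to C1, C1 to H1. The two ends of that chain, N5 and H1, are the pair of the new bond H1-N5. C1-C7, single in the reactant, rises to a double bond.

Two molecules come out. One is ethene, C1 and C7 with two hydrogens each. The other is the sulfenamide: S6 now has two neighbours, an ethyl group and N5, and the sulfur-nitrogen link is drawn single, while N5 now bears the former H1 beside the sulfonyl group.

The class here is one where one molecule passes through the saddle point; the barriers stand above the reactant at its lowest located minimum, and B3LYP-D3(BJ)/def2-SVP supplied energies, geometries and harmonic frequencies, for an ideal gas at 298.15 K and 1 atm. Zero-point energy, thermal enthalpy and entropy all change on the way up; the first two changes, and minus the temperature times the third, make the electronic barrier a free energy of activation. For this step the calculation gives 23.7 kcal/mol in electronic energy and 20.4 kcal/mol in free energy: its correction is -3.3 kcal/mol. The class is counted over 95 steps: their median correction is -3.6 kcal/mol, and four in five of them fall between -4.2 kcal/mol and -3.1 kcal/mol; the step told here lies inside that range. The class's lesson for a further step: electronic barrier less 3.6 kcal/mol for the barrier in free energy; a margin of 0.6 kcal/mol covered at least four in five counted steps. Applied here the rule yields 20.1 kcal/mol, the calculation 20.4 kcal/mol; that leaves 0.3 kcal/mol, which is inside the margin. With the geometries unchanged, a better level, ωB97M-V/def2-TZVP, gives this step an electronic barrier of 35.4 kcal/mol.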